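I start with the drawing: `CO[NH2+:9]/[C:4](=C(/C)Cl)[O-:1].[OH2:8]>>CO[NH:9]/[C:4](=C(/C)Cl)[OH:1].[OH2:8]`. N9 carries a methoxy group and two hydrogens, one of them H9, and it bears the positive formal charge. C4 is bonded to N9 and to O1, and O1 bears the negative formal charge. C4 also has a double bond to a carbon with a chlorine and a methyl group. The second molecule is water, with O8 and H8. The step drawn here, read from left to right, is a proton transfer step of an addition of a nitrogen nucleophile to a heterocumulene (the proton moves in the zwitterion over one relay molecule). Partner A is `CO[NH2+:9]/[C:4]([O-:1])=C(/C)Cl`, which bears O1, C4, H9 and N9, and partner B is `[OH2:8]`, which bears H8 and O8.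

Now I list the changes. Two bonds form, H9-O8 and O1-H8. Two bonds break, H9-N9 and O8-H8. So H9 leaves N9 for O8, and H8 leaves O8 for O1. On the right, N9 keeps one hydrogen and O1 carries the former H8. Both formal charges are gone there.

That gives me questions. Does the path pass through an intermediate? How long are these four bonds at the saddle point? Which partner gives electrons? What does the bending cost?

I go to the saddle point. It has a single imaginary frequency of 1370i cm-1. The optimised structure shows H9-O8 at 1.22 Å and O1-H8 at 1.32 Å and H9-N9 at 1.30 Å and O8-H8 at 1.14 Å at the transition state.

Next comes bond order. The charges are IAO charges and the bond orders are of Wiberg's kind, in the IAO basis, at B3LYP-D3(BJ)/ma-def2-SVP (with p functions on hydrogen). How far has each bond come? The four forming and breaking bonds have made 42% of their change in bond order on average at the transition state. Bond by bond, at the transition state, H9-O8 and H9-N9 are about equally far along, and at the transition state, O1-H8 and O8-H8 are about equally far along. Where does the saddle point lie between the two ends? The saddle point is central, with a synchronicity of 0.96 at the transition state.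

And the intermediate? The path has a single stage. Of the four bonds, along the path H9-O8 and O1-H8 change together, and along the path H9-N9 and O8-H8 change together.

Now the electrons. Partner B has given up 0.06 e of charge at the transition state, and partner A has taken up 0.06 e of charge at the transition state. I check the water oxygen: it shows a charge of -0.74 e on O8 at the reactant end of the path and a charge of -0.66 e on O8 at the transition state.

Now I need energies. Unless the sentence names something else, read every energy as electronic energy at B3LYP-D3(BJ)/def2-TZVP on geometries from B3LYP-D3(BJ)/ma-def2-SVP (with p functions on hydrogen) in a conductor-like polarizable continuum model of water and every barrier as measured from the separated molecules; the geometries were optimised in that medium too. What does it cost to bend each partner into shape? The electronic distortion energy of partner B at B3LYP-D3(BJ)/ma-def2-SVP (with p functions on hydrogen) in a conductor-like polarizable continuum model of water, 12.9 kcal/mol, is smaller than that of partner A, 24.9 kcal/mol. Opposite these costs stands an electronic interaction energy of -37.7 kcal/mol between the two distorted partners at the transition state at B3LYP-D3(BJ)/ma-def2-SVP (with p functions on hydrogen) in a conductor-like polarizable continuum model of water.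

How high is the climb? The calculation finds a 0.9 kcal/mol barrier above the separated molecules, in electronic energy at B3LYP-D3(BJ)/def2-TZVP//B3LYP-D3(BJ)/ma-def2-SVP (with p functions on hydrogen) in a conductor-like polarizable continuum model of water. The same saddle point has an 8.8 kcal/mol barrier above the complex of the two partners, in electronic energy at B3LYP-D3(BJ)/def2-TZVP//B3LYP-D3(BJ)/ma-def2-SVP (with p functions on hydrogen) in a conductor-like polarizable continuum model of water. Where does the step end? It closes with a reaction energy of -10.1 kcal/mol between the separate, relaxed molecules of the two sides, in electronic energy at B3LYP-D3(BJ)/def2-TZVP//B3LYP-D3(BJ)/ma-def2-SVP (with p functions on hydrogen) in a conductor-like polarizable continuum model of water.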